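What could the forecaster see? It had the drawn step, `O=[CH:1][N:2](O)[CH:9]=[CH2:4]>>O=[CH:1][CH2:4]/[CH:9]=[N:2]/O`, the list of bonds that change, the level and the medium. What it lacked was every number of the calculation. In the reactant the formyl carbon C1 sits on N2, and N2 also carries a hydroxyl group and the vinyl group made of C9 and C4. Reading across the arrow, C1-C4 forms and N2-C1 breaks. C9-C4 drops to a single bond, and N2-C9 rises to a double bond. At the transition state the reacting atoms C1, N2, C9 and C4 form a ring of four atoms. That leaves three things to ask: how high the climb is, how long the two changing bonds are at the saddle point, and where on the path that point sits.

What would a reader of the structures say? The forecaster reasoned that this would be a formal shift of the acyl group from nitrogen to the terminal carbon. It judged that such a shift could not be a smooth pericyclic process. The forecaster reasoned that the four-membered arrangement would set the price of the barrier. The hydroxyl group on N2 should weaken the conjugation of the nitrogen lone pair with the carbonyl and make the old bond cheaper to break. The forecaster expected C1 to be electrophilic and C4 to carry density pushed from N2 through C9. It pictured C4 attacking C1 in a polar manner that would resemble an addition to a carbonyl carbon. That polar character should keep the barrier below what a purely homolytic shift would demand, but the four-membered arrangement would still outweigh it. The forecaster expected C1-C4 to be partly formed at the transition state. It expected N2-C1 to be stretched as well. The forecaster argued that the carbon-carbon bond would form as the carbon-nitrogen bond broke in a synchronous fashion, and that the transition state would therefore be central.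

Each of those claims now needs its number, and an energy needs its terms: the level is ωB97M-V/def2-TZVP//B3LYP-D3(BJ)/def2-SVP in the gas phase and the energies are given in electronic energy, unless something else is named; a barrier is counted from the minimum at the reactant end of the path. How high is the climb? For this shift the calculation finds a 58.6 kcal/mol barrier in electronic energy above the minimum at the reactant end of the path at ωB97M-V/def2-TZVP//B3LYP-D3(BJ)/def2-SVP in the gas phase. The blind forecast of 38.0 kcal/mol for the barrier in electronic energy above the minimum at the reactant end of the path at ωB97M-V/def2-TZVP//B3LYP-D3(BJ)/def2-SVP in the gas phase was 20.6 kcal/mol too low. And how do the two minima stand to each other? The computed figure is a -1.7 kcal/mol reaction energy in electronic energy between the minima at the two ends of the path at ωB97M-V/def2-TZVP//B3LYP-D3(BJ)/def2-SVP in the gas phase.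

An energy says nothing of the geometry, and the saddle point has to be measured. For the new bond, the path offers a C1-C4 distance of 1.52 Å at the product end of the path, and the optimised saddle point has a C1-C4 distance of 2.07 Å at the transition state. The forecast of 2.10 Å for C1-C4 was 0.03 Å too long, which counts as a hit. The breaking bond comes next, with an N2-C1 distance of 1.38 Å at the reactant end of the path and then an N2-C1 distance of 1.64 Å at the transition state. The forecast of 1.95 Å for N2-C1 was 0.31 Å too long.

Lengths alone need a second measure beside them, and that measure needs a definition: by bond order is meant the Wiberg bond order in the IAO basis, by charge the IAO charge, at B3LYP-D3(BJ)/def2-SVP. What do the four changing bonds carry at the saddle point? The calculation has a bond order of 0.46 for C1-C4 at the transition state and a bond order of 0.68 for N2-C1. The other two bonds of the ring show a bond order of 1.59 for N2-C9 and a bond order of 1.25 for C9-C4. How far has each of the main pair come? C1-C4 stands at 45% of its change in bond order, and N2-C1 stands at 42% of its change in bond order. On average the two forming and breaking bonds stand at 43% of their change in bond order. The balance between them comes out as a synchronicity of 0.97 at the transition state. Is there any break in the path? The path runs in one stage. Where, then, does the saddle point sit? The blind forecast that the transition state would be central holds: this is a central transition state.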